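`COC(OC)[CH2:9][C:7][N:3](C)C`

A dimethylamino group sits on C7 through N3, and a dimethoxymethyl group sits on the neighbouring carbon C9, in the step `COC(OC)[CH2:9][C:7][N:3](C)C>>COC(OC)/[CH:9]=[CH:7]\[N:3](C)C`. As drawn, from left to right, this step is a 1,2-shift of hydrogen in a singlet carbene. The reactant, `COC([CH2:9][C:7][N:3](C)C)OC`, is one open-chain molecule, and its C7 is the carbene centre: as drawn, that carbon bears no hydrogen and has two bonded neighbours. C9 is a methylene carbon there, with H9 as one of its two hydrogens. The dimethoxymethyl group consists of a single carbon with two methoxy groups on it, and this carbon lies one bond away from C9 and two bonds away from C7. The product, `COC(/[CH:9]=[CH:7]\[N:3](C)C)OC`, is likewise one molecule, an isomer of the reactant. One bond forms and one breaks: H9-C7 is new on the product side, and H9-C9 is gone. C9-C7 rises to a double bond, and C7 is no longer a carbene centre. Each of the two doubly bonded carbons now bears one hydrogen. The double bond is drawn cis, with the dimethoxymethyl group on C9 and the dimethylamino group on C7 on the same side. The product is an enamine, with N3 attached directly to the doubly bonded C7. A reaction energy here is the product side's energy less the reactant side's, taken between the reactant and the product, each at its lowest located minimum; a single level serves throughout, B3LYP-D3(BJ)/def2-SVP in the gas phase, for geometries and harmonic frequencies too; the class is one in which one molecule becomes another. This step has an electronic reaction energy of -32.9 kcal/mol; with zero-point energy it stands at -31.6 kcal/mol: a correction of +1.3 kcal/mol. Zero-point energy is what vibrations hold even at absolute zero; as many molecules leave as entered, and what changes is how stiff the vibrations are. Class aside, over 14,077 computed steps in which one molecule becomes another, none larger than 26 non-hydrogen atoms, the median of the corrections is 0.0 kcal/mol and four in five fall between -0.9 kcal/mol and +1.8 kcal/mol; without a class to go by, the estimate is the electronic reaction energy itself, give or take 1.8 kcal/mol. The 117 steps counted for this class have their median correction at +1.6 kcal/mol, and four in five of the corrections lie between +0.8 kcal/mol and +2.0 kcal/mol; this step's own correction lies inside that range. To estimate the reaction energy with zero-point energy of a further step of this class, add 1.6 kcal/mol to its electronic reaction energy and allow 0.8 kcal/mol, that range's farthest reach from its median; a margin here is on the correction alone, not on the reaction energy's own accuracy. Worked on this step, the rule by the count of molecules keeps -32.9 kcal/mol; computed: -31.6 kcal/mol; 1.3 kcal/mol apart, inside the count's margin of 1.8 kcal/mol. The class's rule yields -32.9 kcal/mol plus 1.6 kcal/mol, that is -31.3 kcal/mol, and leaves 0.3 kcal/mol to the computed -31.6 kcal/mol: inside the class's margin of 0.8 kcal/mol; the nearer estimate is the class's.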